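The trifluoromethyl member is drawn as `C[C:1]1=[C:10](C(F)(F)F)[C:4](=[O:6])[C:9](=[O:3])[O:8]1>>C[C:1]([C:10](C(F)(F)F)=[C:4]=[O:6])=[O:8].[C-:9]#[O+:3]`, and the formyl member as `C[C:1]1=[C:10](C=O)[C:4](=[O:6])[C:9](=[O:3])[O:8]1>>C[C:1]([C:10](C=O)=[C:4]=[O:6])=[O:8].[C-:9]#[O+:3]`.

The pair shown is made of two reactions of a single class: from left to right as drawn, a loss of carbon monoxide from a furan-2,3-dione to an alpha-oxoketene each time.

Both left-hand sides share a five-membered ring with one oxygen atom, a methyl group and two exocyclic carbonyl oxygens. Its atoms run C1, C10, C4, C9 and O8, and O8 closes the ring back to C1. C1 carries the methyl group, C4 carries O6 and C9 carries O3. Each right-hand side holds two separate molecules: an open-chain alpha-oxoketene and carbon monoxide, which consists of C9 and O3. In both members, O8-C9 breaks and C9-C4 breaks, and the right-hand side joins no pair of atoms that is unjoined on the left. O8-C1 rises to a double bond, giving an acetyl unit of C1 and O8. C4-C10 rises to a double bond, giving the ketene unit of C10, C4 and O6. C10-C1 drops to a single bond, and C9-O3 rises to a triple bond. The one changed group stands on C10 on each side: the trifluoromethyl group in the trifluoromethyl member and the formyl group in the formyl member. C10 is an atom of C4-C10 and C10-C1, and it is next to C4, which loses C9.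

Structures are not part of the comparison: reactants and products are the gas-phase ones in both media; right-hand side less left-hand side, taken between the separate, relaxed molecules of the two sides: that is either member's reaction energy; lower means more negative or less positive, and a lower member is named only where the two differ by more than 1.0 kcal/mol; what is compared throughout is the electronic reaction energy at B3LYP-D3(BJ)/def2-SVP.

The reaction energies in the gas phase are 21.5 kcal/mol (the trifluoromethyl member) and 21.0 kcal/mol (the formyl member); with a difference of 0.5 kcal/mol no lower member is named.

In a conductor-like polarizable continuum model of toluene the reaction energy of the trifluoromethyl member is 23.0 kcal/mol and that of the formyl member 21.5 kcal/mol; the two differ by 1.5 kcal/mol, with the formyl member the lower.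

The difference, the formyl member's reaction energy less the trifluoromethyl member's, is what a formal exchange would cost or give: the formyl member's reaction forwards together with the trifluoromethyl member's backwards.

The trifluoromethyl member's reaction energy shifts by +1.5 kcal/mol between the gas phase and the conductor-like model of toluene; the formyl member's shifts by +0.5 kcal/mol; the difference reads -0.5 kcal/mol in the gas phase and -1.5 kcal/mol in the conductor-like model of toluene and so changes by 1.0 kcal/mol.

The count for this class covers 341 pairs built from 235 reactions: 0.2 kcal/mol is the median size of a difference's change, 0.9 kcal/mol that of a reaction energy's shift; in eight pairs out of ten the change is 0.5 kcal/mol or less; of 196 pairs with a lower member in the gas phase, that member is still the lower in the conductor-like model of toluene in 190, the other one in none, and the call is too close in 6; this pair was itself counted.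

Looking ahead to the next pair of this class, carry the difference in the gas phase over unchanged; eight times out of ten the difference in the conductor-like model of toluene lies within 0.5 kcal/mol of that; the lower member stays the lower in 190 of 196 pairs that can be ranked; the 0.2 kcal/mol of a difference compares with 0.9 kcal/mol for a reaction energy on its own: at least double; the 0.5 kcal/mol reflects how the differences scatter, not how accurate the continuum model is.

This pair's own difference changes by 1.0 kcal/mol between the two settings, outside the rule's 0.5 kcal/mol; the call is too close in the gas phase; in the conductor-like model of toluene the lower reaction energy belongs to the formyl member.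

How often such an estimate holds was counted on some computed cases of the class; for further cases it may hold less often.

B3LYP-D3(BJ)/def2-SVP puts the gas-phase reaction energies too high: on the same geometries ωB97M-V/def2-TZVP gives +13.9 kcal/mol for the trifluoromethyl member and +13.4 kcal/mol for the formyl member.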